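Look at the groups around the reacting atoms in `CCO[C:7]1=[CH:9][C@@:8](C)([C:2](=O)OC)[CH:3]=[CH:4]1>>CCO[C:7]1=[CH:4][CH:3]=[C:8](C)[C@@H:9]1[C:2](=O)OC`. On the left, C8 carries a methyl group and the ester group, bonded through its carbonyl carbon C2. The ring neighbours of C8 are C3 and C9, and C9 is bonded to C7, which bears the ethoxy group. The ring holds five carbons. What has to change? C2-C8 breaks and C2-C9 forms, so the ester group moves to the neighbouring ring carbon. C8-C3 rises to a double bond, C7-C4 rises to a double bond, C9-C7 drops to a single bond and C4-C3 drops to a single bond. In the product, C9 carries a hydrogen and the ester group, and C8 keeps the methyl group. The step drawn here, read from left to right, is a [1,5]-sigmatropic shift of an acyl group around a cyclopentadiene ring.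

What would you predict from the drawing alone? The forecaster reasoned that the ethoxy group on C7 would help by donating electron density into the ring. It judged that the transition state would have to stretch a carbon-carbon sigma bond. The forecaster concluded that the step would be reachable but not trivial. For the energy of reaction, the forecaster mistakenly thought the double bonds of the reactant isolated and only those of the product conjugated, though the two ring double bonds are conjugated in both. It expected that supposed gain in conjugation to make the reaction downhill.

Now fix the convention: barriers are counted from the reactant at its lowest located minimum; unless something else is named they are given in electronic energy, in the gas phase, at ωB97M-V/def2-TZVP//B3LYP-D3(BJ)/def2-SVP. So how high is the barrier? The calculation arrives at a barrier of 34.2 kcal/mol in electronic energy above the reactant at its lowest located minimum at ωB97M-V/def2-TZVP//B3LYP-D3(BJ)/def2-SVP in the gas phase. The blind forecast of 28.0 kcal/mol for the barrier in electronic energy above the reactant at its lowest located minimum at ωB97M-V/def2-TZVP//B3LYP-D3(BJ)/def2-SVP in the gas phase came out 6.2 kcal/mol too low.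

What happens as you leave the bare electronic energy? The next rung is a barrier of 33.0 kcal/mol in electronic energy with zero-point energy above the reactant at its lowest located minimum at ωB97M-V/def2-TZVP//B3LYP-D3(BJ)/def2-SVP in the gas phase. Then comes a barrier of 32.7 kcal/mol in enthalpy above the reactant at its lowest located minimum at ωB97M-V/def2-TZVP//B3LYP-D3(BJ)/def2-SVP in the gas phase. The free energy of activation is the gap in free energy between the reactant and the saddle point, with thermal and entropy terms counted in. The harmonic treatment gives a barrier of 34.2 kcal/mol in free energy (harmonic, 1 atm) above the reactant at its lowest located minimum at ωB97M-V/def2-TZVP//B3LYP-D3(BJ)/def2-SVP in the gas phase. Its partner at the other standard state is a barrier of 34.2 kcal/mol in free energy (harmonic, 1 M) above the reactant at its lowest located minimum at ωB97M-V/def2-TZVP//B3LYP-D3(BJ)/def2-SVP in the gas phase. With the low modes treated differently, you read a barrier of 33.7 kcal/mol in free energy (low modes after Grimme, 1 atm) above the reactant at its lowest located minimum at ωB97M-V/def2-TZVP//B3LYP-D3(BJ)/def2-SVP in the gas phase. The last entry in this series is a barrier of 33.7 kcal/mol in free energy (low modes after Grimme, 1 M) above the reactant at its lowest located minimum at ωB97M-V/def2-TZVP//B3LYP-D3(BJ)/def2-SVP in the gas phase.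

And if you keep the geometries and change the level? On the geometries optimised at B3LYP-D3(BJ)/def2-SVP, the saddle point's and those of the minima on both sides, the barrier in electronic energy above the reactant at its lowest located minimum in the gas phase comes to 30.3 kcal/mol at B3LYP-D3(BJ)/def2-SVP, 31.0 kcal/mol at B3LYP/6-31G(d), 32.6 kcal/mol at M06-2X/6-311+G(d,p), 29.8 kcal/mol at PBE0-D3(BJ)/def2-TZVP and 34.2 kcal/mol at ωB97M-V/def2-TZVP. Take each in turn against the level of the geometries. In electronic energy in the gas phase, the change from B3LYP-D3(BJ)/def2-SVP to B3LYP/6-31G(d)//B3LYP-D3(BJ)/def2-SVP moves the barrier, counted from the reactant at its lowest located minimum, by 0.7 kcal/mol, which counts as about the same. In electronic energy in the gas phase, the change from B3LYP-D3(BJ)/def2-SVP to M06-2X/6-311+G(d,p)//B3LYP-D3(BJ)/def2-SVP raises the barrier, counted from the reactant at its lowest located minimum, by 2.3 kcal/mol. In electronic energy in the gas phase, the change from B3LYP-D3(BJ)/def2-SVP to PBE0-D3(BJ)/def2-TZVP//B3LYP-D3(BJ)/def2-SVP moves the barrier, counted from the reactant at its lowest located minimum, by 0.5 kcal/mol, which counts as about the same.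

Where does the step lead? The path closes with a -4.7 kcal/mol reaction energy in electronic energy between the minima at the two ends of the path at ωB97M-V/def2-TZVP//B3LYP-D3(BJ)/def2-SVP in the gas phase. The level of the geometries has a -6.4 kcal/mol reaction energy in electronic energy between the minima at the two ends of the path at B3LYP-D3(BJ)/def2-SVP in the gas phase. The calculation also holds a -1.8 kcal/mol reaction energy in electronic energy between the separate, relaxed molecules of the two sides at ωB97M-V/def2-TZVP//B3LYP-D3(BJ)/def2-SVP in the gas phase. The blind forecast of -7.0 kcal/mol for the reaction energy in electronic energy between the separate, relaxed molecules of the two sides at ωB97M-V/def2-TZVP//B3LYP-D3(BJ)/def2-SVP in the gas phase came out 5.2 kcal/mol too low.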